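`C[S@:1]([CH2:4][CH3:2])=[N:6]S(=O)(=O)c1ccc(Cl)cc1`

Study notes, sulfilimine step. Sulfur S1 carries a methyl group, an ethyl group and nitrogen N6, and N6 in turn carries a para-chlorobenzenesulfonyl group: `C[S@:1]([CH2:4][CH3:2])=[N:6]S(=O)(=O)c1ccc(Cl)cc1>>[CH2:2]=[CH2:4].C[S:1][NH:6]S(=O)(=O)c1ccc(Cl)cc1`.

The step drawn here, read from left to right, is a syn elimination of a sulfilimine over five centres, the nitrogen taking the beta hydrogen, giving an alkene and a sulfenamide.

Left side, one molecule. In the ethyl group, C4 is the methylene carbon bonded directly to S1. C2 is the methyl end of that group, one carbon out from S1, and H2 is one of its three hydrogens. Sulfur and nitrogen are joined by a bond drawn double, and no atom bears a formal charge. S1 is drawn with a defined configuration. The sulfonyl sulfur on N6 has two oxygens on it and an aromatic ring of six carbons, with chlorine para to that sulfur.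

Right side, two molecules. One is ethene, made up of C2 and C4 with two hydrogens on each. The other is the sulfenamide: S1 has the methyl group and a bond to N6 drawn single, and N6 has the former H2 and the sulfonyl group. S1 has no configuration marked on this side.

New on the product side: H2-N6, with H2 passing over from C2. Gone: H2-C2 and C4-S1. C2-C4, drawn single on the left, rises to a double bond.

Each reaction energy is taken between the separate, relaxed molecules of the two sides; one set of geometries, optimised at B3LYP-D3(BJ)/def2-SVP, serves both levels; the comparison is of electronic energies in the gas phase. At B3LYP-D3(BJ)/def2-SVP this step's reaction energy is 0.8 kcal/mol; at B3LYP-D3(BJ)/def2-TZVP it is 5.8 kcal/mol; that is a shift of +5.0 kcal/mol. In this class, with 39 steps counted, the shift has a median of +3.2 kcal/mol, eight of ten from +2.1 kcal/mol to +4.9 kcal/mol; this step, one of those counted, lies over that span. As to a further step of the class, add 3.2 kcal/mol to the value at B3LYP-D3(BJ)/def2-SVP, and the result estimates its reaction energy at B3LYP-D3(BJ)/def2-TZVP, allowing 1.7 kcal/mol, that span's farthest reach from its median; the margin tells how well the one level can stand in for the other in this class, not how accurate either is. This step by the rule: 0.8 kcal/mol plus 3.2 kcal/mol comes to 4.0 kcal/mol, where B3LYP-D3(BJ)/def2-TZVP gives 5.8 kcal/mol, 1.8 kcal/mol away, outside the margin.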